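How high is the barrier of this step, when one saddle point can be quoted as several different numbers?

Look first at what sits on the reacting atoms in the reaction as drawn: `COc1ccc(-[c:6]2[n:9][n:4][n:7](C)[n:2]2)cc1>>COc1ccc([C:6]#[N+:2][N-:7]C)cc1.[N:9]#[N:4]`. C6 carries the methoxyphenyl group, and N7 carries the methyl group. The reactant is a five-membered ring of one carbon and four nitrogens. The bonds C6-N9 and N7-N4 break, and N9 and N4 leave as dinitrogen. The product on the left of that pair is drawn with C6-N2 as a triple bond, and a negative charge on N7.

As drawn, from left to right, this step is a loss of dinitrogen from a 2,5-disubstituted tetrazole to a nitrile imine.

Before any number, consider what one might have reasoned from the drawing alone. The forecaster reasoned that opening the ring should be costly, and that the product dipole should be a high-energy species. The forecaster expected the methoxyphenyl group on C6 to ease both the transition state and the product through conjugation. It thought the methyl group on N7 should give slight further help. The forecaster argued that the strong triple bond of dinitrogen would only partly pay for the lost ring stabilisation and the reactive dipole, so the fragmentation should be uphill.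

Now we need a convention for the numbers. Barriers are counted from the reactant at its lowest located minimum; unless something else is named they are given in electronic energy, in the gas phase, at ωB97M-V/def2-TZVP//B3LYP-D3(BJ)/def2-SVP. The calculation gives a barrier of 51.4 kcal/mol in electronic energy above the reactant at its lowest located minimum at ωB97M-V/def2-TZVP//B3LYP-D3(BJ)/def2-SVP in the gas phase. As to the height of the climb, the blind forecast of 41.0 kcal/mol for the barrier in electronic energy above the reactant at its lowest located minimum at ωB97M-V/def2-TZVP//B3LYP-D3(BJ)/def2-SVP in the gas phase lies 10.4 kcal/mol under the calculated value.

From here we go through the kinds of energy, one at a time. Zero-point energy comes first, with a barrier of 47.6 kcal/mol in electronic energy with zero-point energy above the reactant at its lowest located minimum at ωB97M-V/def2-TZVP//B3LYP-D3(BJ)/def2-SVP in the gas phase.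

The enthalpy of activation is the difference in enthalpy between the transition state and the reactant, which is the electronic energy difference corrected for zero-point energy and for thermal energy.

For enthalpy, the saddle point stands at a barrier of 48.3 kcal/mol in enthalpy above the reactant at its lowest located minimum at ωB97M-V/def2-TZVP//B3LYP-D3(BJ)/def2-SVP in the gas phase. Free energy brings us to a barrier of 46.7 kcal/mol in free energy (harmonic, 1 atm) above the reactant at its lowest located minimum at ωB97M-V/def2-TZVP//B3LYP-D3(BJ)/def2-SVP in the gas phase. A different treatment of the low modes gives a barrier of 47.0 kcal/mol in free energy (low modes after Grimme, 1 atm) above the reactant at its lowest located minimum at ωB97M-V/def2-TZVP//B3LYP-D3(BJ)/def2-SVP in the gas phase.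

The standard state comes next. In the harmonic treatment the saddle point has a barrier of 46.7 kcal/mol in free energy (harmonic, 1 M) above the reactant at its lowest located minimum at ωB97M-V/def2-TZVP//B3LYP-D3(BJ)/def2-SVP in the gas phase. With the other treatment of the low modes it has a barrier of 47.0 kcal/mol in free energy (low modes after Grimme, 1 M) above the reactant at its lowest located minimum at ωB97M-V/def2-TZVP//B3LYP-D3(BJ)/def2-SVP in the gas phase.

That leaves the question of where the step leads. The path ends with a reaction energy of 24.8 kcal/mol in electronic energy between the minima at the two ends of the path at B3LYP-D3(BJ)/def2-SVP in the gas phase. The step carries a reaction energy of 26.3 kcal/mol in electronic energy between the minima at the two ends of the path at ωB97M-V/def2-TZVP//B3LYP-D3(BJ)/def2-SVP in the gas phase. The calculation adds a reaction energy of 28.0 kcal/mol in electronic energy between the separate, relaxed molecules of the two sides at ωB97M-V/def2-TZVP//B3LYP-D3(BJ)/def2-SVP in the gas phase. The blind forecast of 18.0 kcal/mol for the reaction energy in electronic energy between the separate, relaxed molecules of the two sides at ωB97M-V/def2-TZVP//B3LYP-D3(BJ)/def2-SVP in the gas phase lies 10.0 kcal/mol under the calculated value.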